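Which bonds change in the step `C=[C:6](/[CH:8]=[C:4](\N)NC)[CH2:2][NH2:1]>>[NH:1]=[CH2:2].C=[C:6]=[CH:8][CH:4](N)NC`, and what does the calculation say of its barrier? As drawn, C4 bears an amino group and a methylamino group and is double-bonded to C8, while C2 is a methylene carbon that stands on C6 and bears the primary amino group of N1. This step is classed by the bonds that change in it: a carbon-hydrogen bond forms, a carbon-carbon bond breaks, a hydrogen-nitrogen bond breaks, a carbon-carbon single bond becomes a double bond, a carbon-nitrogen single bond becomes a double bond and a carbon-carbon double bond becomes a single bond; the other members are steps that start from one molecule, taken from two public data sets and computed anew, that share this pattern. For the class it counts which bonds change and which of them share an atom, nothing else in the molecule; no member has more than 10 non-hydrogen atoms. The reactant is an open-chain diene: C8 carries one hydrogen and links C4 to C6, and C6 bears a terminal methylene group by a double bond. N1 carries two hydrogens, and one of them is H1. N1-H1 breaks, and H1 ends up on C4 in the new bond C4-H1. C2-C6 breaks, which leaves two molecules. C2-N1 rises to a double bond, C6-C8 rises to a double bond, and C4-C8 drops to a single bond. At the saddle point the reacting atoms N1, C2, C6, C8, C4 and H1 form a ring of six atoms. One product is methanimine, with two hydrogens on C2 and one on N1. The other is an allene with C6 at its centre, double-bonded to C8 and to the terminal methylene carbon, and its C4 is now saturated, bearing the former H1, C8 and both nitrogen groups. In this class one molecule passes through the saddle point; its barriers here are measured from the minimum at the reactant end of the path, at B3LYP-D3(BJ)/def2-SVP, on that level's own geometries and harmonic frequencies, the gas ideal at 1 atm, 298.15 K. A Gibbs free energy of activation adds to the electronic barrier the changes in zero-point energy, thermal enthalpy and, times minus the temperature, entropy. The electronic barrier of this step, 72.8 kcal/mol, becomes 67.9 kcal/mol in free energy: the correction amounts to -4.9 kcal/mol. Counted over 44 of the class's steps, the correction has a median of -4.2 kcal/mol; the middle four fifths reach from -5.0 kcal/mol to -2.7 kcal/mol; the step told here lies inside that range. Taking 4.2 kcal/mol off the electronic barrier of each of these steps gave the one in free energy to within 1.5 kcal/mol in at least four cases in five: the margin to keep. On this step the rule predicts 68.6 kcal/mol, the calculation finds 67.9 kcal/mol, 0.7 kcal/mol away, inside the margin.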